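Let us start with what stands on the board. The reactant is `CN(O)C(=O)C(O)CO`, and with labels it reads `C[N:3](O)[C:6](=[O:8])[CH:4](O)CO`. The carbonyl carbon C6 sits between two neighbours. On one side is the nitrogen N3, which carries a methyl group and a hydroxyl group. On the other side is C4, a saturated carbon that bears a hydroxyl group, a hydrogen and a hydroxymethyl arm. O8 is the carbonyl oxygen on C6. The products are `[C-:6]#[O+:8]` and `C[N:3](O)[CH:4](O)CO`, so C6 departs with O8 and the two former neighbours of C6 end up joined. In terms of bonds: C4-N3 forms, C4-C6 breaks, N3-C6 breaks. Three of the labelled atoms, C4, C6 and N3, make up a three-membered ring at the transition state, and O8 hangs outside it.

What would we say with no computer at hand? The forecaster reasoned that the delocalisation of the nitrogen lone pair into the carbonyl group would be destroyed on the way to the products. It thought the products would lie high above the reactant, so the barrier should be large and the transition state should be late. The forecaster judged that the two hydroxyl groups on N3 and C4 might ease the shift somewhat, yet it expected the climb to remain very costly. On the sequence, the forecaster argued that C4 would have to lengthen its bond to C6 and slide toward N3, so that the loss of C4-C6 should come before the growth of C4-N3. The forecaster pictured N3-C6 as still intact at the saddle point and expected it to be cut only on the descent, which would give the path two stages: migration, then expulsion.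

Now we walk the path. A word on conventions: what follows is electronic energy at B3LYP-D3(BJ)/def2-SVP in the gas phase wherever nothing else is named, with each barrier counted from the minimum at the reactant end of the path. And on the bonding measures, by bond order is meant the Wiberg bond order in the IAO basis, by charge the IAO charge.

We stop close to the top and look at the triangle of C4, C6 and N3: 26% into the stretch of the path in which the bonds change, the electronic energy at B3LYP-D3(BJ)/def2-SVP in the gas phase stands at 80.0 kcal/mol above the minimum at the reactant end of the path; C4-N3 is 2.25 Å long (bond order 0.21), C4-C6 is 2.22 Å long (0.36), N3-C6 is 1.41 Å long (1.16). The summit itself is what we want next. Here the calculation finds a barrier in electronic energy above the minimum at the reactant end of the path at B3LYP-D3(BJ)/def2-SVP in the gas phase that comes to 81.4 kcal/mol. A single-point check on the same geometry returns a barrier in electronic energy above the minimum at the reactant end of the path at ωB97M-V/def2-TZVP//B3LYP-D3(BJ)/def2-SVP in the gas phase that comes to 83.8 kcal/mol. On the height of the climb, the blind forecast of 70.0 kcal/mol for the barrier in electronic energy above the minimum at the reactant end of the path at B3LYP-D3(BJ)/def2-SVP in the gas phase lies 11.4 kcal/mol under the calculated value.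

Where on the path does that summit stand? The transition state comes at 31% of the stretch of the path in which the bonds change. The blind forecast that the transition state would be late does not hold: judged by how far the bond changes have come, the transition state is central.

Next we go over the top and watch what still ties C6 to the rest of the molecule. On the product side, 75% into the stretch of the path in which the bonds change, the electronic energy at B3LYP-D3(BJ)/def2-SVP in the gas phase stands at 44.5 kcal/mol above the minimum at the reactant end of the path; C4-N3 is 1.56 Å long (bond order 0.88), C4-C6 is 2.64 Å long (0.01), N3-C6 is 1.93 Å long (0.46).

Do the bonds change one by one? For the two bonds to C6 there is a clear statement: along the path C4-C6 changes before N3-C6. As to the pair that involves the migrating carbon, the blind forecast that C4-C6 would change before C4-N3 along the path has the numbers leaning in its favour: they put C4-C6 ahead, though not by enough on every measure for a firm call. That leaves the question of how many acts the path has: the forecast that the path would run in two stages does not hold: the path has a single stage.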